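The forecaster in this case had the two structures, the bonds that change, the level of theory, the medium and the question put to it; it had no number from the calculation. It could read the connectivity, but no energy, no length and no charge.

The reaction as drawn is `C[C:5](C)=[C:8](N)[CH:3]=O>>C[CH:5](C)[C:8](N)=[C:3]=O`. On the left, C3 is the aldehyde carbon and carries H3. C3 is joined to C8, which bears the amino group and a double bond to C5, and C5 bears two methyl groups. On the right, the former H3 stands on C5, and C3 is doubly bonded to both C8 and oxygen. The C3-H3 bond breaks, the C5-H3 bond forms, C8-C3 rises to a double bond and C8-C5 drops to a single bond. H3 travels between two carbons that are both attached to C8, and the reacting atoms form a ring of four atoms at the transition state. The structures leave three things open: what the shift costs, how long the two bonds to H3 are at the saddle point, and where along the path that saddle point lies.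

The forecaster reasoned that the step would be a single migration across the three-carbon frame, with H3 bridging C3 and C5 in a four-centre arrangement. It reasoned that a shift of this kind would have no favourable orbital pathway. The forecaster thought the cost of the bridging geometry and the partial loss of bonding to H3 would largely set the barrier. The forecaster argued that the amino group on C8 and the two methyl groups on C5 would modulate this cost and no more. The forecaster assumed that the product would be less stable than the conjugated starting material. It reasoned that the barrier would still outweigh the reaction energy, and that the bridging hydrogen would sit close to midway between the two carbons. From the structures one would then expect a central transition state, with C3-H3 stretched and C5-H3 a little shorter than C3-H3. The forecaster guessed a figure for the barrier and for each of those two lengths.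

The calculation takes up these questions in turn, beginning with the energy. For all that follows, energies are given in electronic energy at ωB97M-V/def2-TZVP//B3LYP-D3(BJ)/def2-SVP in the gas phase, unless something else is named, and a barrier is counted from the minimum at the reactant end of the path. The step comes with a 12.4 kcal/mol reaction energy in electronic energy between the minima at the two ends of the path at ωB97M-V/def2-TZVP//B3LYP-D3(BJ)/def2-SVP in the gas phase. The height of the saddle point is the next question. The calculation gives a barrier of 69.8 kcal/mol in electronic energy above the minimum at the reactant end of the path at ωB97M-V/def2-TZVP//B3LYP-D3(BJ)/def2-SVP in the gas phase. The blind forecast of 68.0 kcal/mol for the barrier in electronic energy above the minimum at the reactant end of the path at ωB97M-V/def2-TZVP//B3LYP-D3(BJ)/def2-SVP in the gas phase lies 1.8 kcal/mol under the calculated value and counts as a hit.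

Geometry comes next, beginning with the bond that H3 leaves. The breaking side shows C3-H3 measuring 1.11 Å at the reactant end of the path and C3-H3 measuring 1.41 Å at the transition state. The forecast of 1.50 Å for C3-H3 is 0.09 Å longer than the calculated value and counts as a hit. The forming side has C5-H3 measuring 1.10 Å at the product end of the path and C5-H3 measuring 1.52 Å at the transition state. The forecast of 1.45 Å for C5-H3 is 0.07 Å shorter than the calculated value and counts as a hit. C3-H3 at the transition state, 1.41 Å, is shorter than C5-H3, 1.52 Å. The guess that C5-H3 would be the shorter of the two does not hold.

The electronic description needs one convention. Here by bond order is meant the Wiberg bond order in the IAO basis, by charge the IAO charge, at B3LYP-D3(BJ)/def2-SVP. The migrating atom carries a charge of 0.09 e on H3 at the reactant end of the path and a charge of 0.05 e on H3 at the transition state. The carbon it departs from has a charge of 0.23 e on C3 at the reactant end of the path and a charge of 0.21 e on C3 at the transition state. The carbon that receives it has a charge of 0.00 e on C5 at the reactant end of the path and a charge of 0.05 e on C5 at the transition state.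

The bonds to H3 show C5-H3 with a bond order of 0.40 and C3-H3 with a bond order of 0.45. The carbon frame shows C8-C3 with a bond order of 1.37 and C8-C5 with a bond order of 1.17. Along the path the bonds change in one stage, and along the path C3-H3 and C5-H3 change together. How far have the two bonds to H3 come at the saddle point? C5-H3 stands at 43% of its change in bond order at the transition state, and C3-H3 stands at 50% of its change in bond order. On average the two forming and breaking bonds stand at 46% of their change in bond order. The path has a synchronicity of 0.92 at the transition state. The blind forecast that the transition state would be central holds: the saddle point is central.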